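Question: in the step `O=[C:6]1[C@@H:9]2C[C@H](F)[C@@H:5]([CH:4]=[CH:7]2)[O:2]1>>O=[C:6]=[O:2].F[C@H]1C[CH:9]=[CH:7][CH:4]=[CH:5]1`, which bonds change, in what sequence, and how high is the barrier?

C6 is a carbonyl carbon bonded to O2 and C9, so the ester group bridges C5 and C9. C5 bears O2 and sits next to C4, one end of the C4-C7 double bond, and next to the carbon that bears fluorine. C9 bears C6 and sits next to C7, the other end of that double bond, and next to a methylene group. The carbon ring is six-membered. Two bonds break, C9-C6 and C5-O2, and O2-C6 rises to a double bond in the carbon dioxide that leaves. C9-C7 and C4-C5 rise to double bonds and C7-C4 drops to a single bond, which leaves the fluorinated diene `F[C@@H]1C=CC=CC1`. The step drawn here, read from left to right, is a retro-Diels-Alder loss of carbon dioxide from the bicyclic adduct of a 2-pyrone and an alkene.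

The forecaster reasoned that the cleavage would be pericyclic and thermally allowed. It expected a single transition state and no intermediate. The forecaster judged C5-O2 to be the weaker and more polar bond. It reasoned that stretching this bond would place negative charge on O2 while C5 would join a developing allyl cation. The forecaster argued that stretching C9-C6 would put charge on C6 and that this would be less favourable. C5-O2 should therefore run ahead of C9-C6. The forecaster expected a central transition state because it judged that the overall energy change would be modest. It reasoned that both bonds would lose strength before the new pi bonds were formed and that the stability of carbon dioxide would offset part of this cost. The fluorine beside C5 was thought to raise the barrier only modestly.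

The level is B3LYP-D3(BJ)/def2-SVP in the gas phase, the energies are given in electronic energy and a barrier is counted from the minimum at the reactant end of the path, unless something else is named. In addition, the bond orders are of Wiberg's kind, in the IAO basis and the charges are IAO charges. Watch C5-O2 and C9-C6 on the climb: the point at 26% of the stretch of the path in which the bonds change has an electronic energy at B3LYP-D3(BJ)/def2-SVP in the gas phase of 23.8 kcal/mol above the minimum at the reactant end of the path, with 1.59 Å for C9-C6 (bond order 0.85), 1.91 Å for C5-O2 (0.62).

Where does the transition state lie? 52% of the stretch of the path in which the bonds change lies before the transition state. The climb comes out as a barrier of 40.1 kcal/mol at ωB97M-V/def2-TZVP//B3LYP-D3(BJ)/def2-SVP in the gas phase, in electronic energy, above the minimum at the reactant end of the path. Beside it stands a barrier of 32.9 kcal/mol at B3LYP-D3(BJ)/def2-SVP in the gas phase, in electronic energy, above the minimum at the reactant end of the path. The blind forecast of 32.0 kcal/mol for the barrier in electronic energy above the minimum at the reactant end of the path at B3LYP-D3(BJ)/def2-SVP in the gas phase was 0.9 kcal/mol too low, which counts as a hit.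

How far have the two breaking bonds moved at that point? The blind forecast that the transition state would be central holds: at the transition state the two breaking bonds stand, on average, at 55% of their change in bond order; under 40% counts as early and over 60% as late, so it is central; the per cent of the stretch measures something else, the place on the way.

And the sequence of C5-O2 and C9-C6? The blind forecast that C5-O2 would change before C9-C6 along the path holds: along the path C5-O2 changes before C9-C6. In the calculation, C5-O2 is half changed at 40% of the stretch of the path in which the bonds change, and C9-C6 is half changed at 58% of that stretch. The blind forecast that the path would run in one stage holds: along the path the bonds change in one stage.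

On the descent, return to C9-C6 and C5-O2: the point at 98% of the stretch of the path in which the bonds change has an electronic energy at B3LYP-D3(BJ)/def2-SVP in the gas phase of 11.7 kcal/mol above the minimum at the reactant end of the path, with 2.37 Å for C9-C6 (bond order 0.08), 2.44 Å for C5-O2 (0.03). From the point at 98% of that stretch the energy has 23.6 kcal/mol yet to fall to the minimum at the product end of the path. The calculation gives a reaction energy of -11.9 kcal/mol at B3LYP-D3(BJ)/def2-SVP in the gas phase, in electronic energy, between the minima at the two ends of the path.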